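The ring of atoms in which the bonds change is where I look, and the reaction as drawn shows me its members: `C/[CH:3]=[CH:1]/[CH:2]=[CH:8]/C.COC(=O)OC[CH:6]=[O:4]>>COC(=O)OC[C@@H:6]1[C@@H:3](C)[CH:1]=[CH:2][C@@H:8](C)[O:4]1`. At the saddle point the reacting atoms form a ring of six atoms, exo in shape: C3, C1, C2 and C8 from the carbon chain of the diene, C6 and O4 from the aldehyde group. As drawn, from left to right, this step is a hetero-Diels-Alder reaction of a diene with a heterodienophile.

Reading the two sides of the drawing, I see two bonds form, C3-C6 and C8-O4. C6-O4 drops to a single bond. C3-C1 and C2-C8 each drop to a single bond, and C1-C2 rises to a double bond. The product is a ring of six atoms holding one oxygen. C3 and C8 each carry a methyl group, and C6 carries the side chain with the carbonate end.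

The saddle point and the minima on both sides were optimised at B3LYP-D3(BJ)/def2-SVP, and each other level here is a single point on those geometries. Before I plan around a barrier, I want two answers. How high is it on these structures? And what does each of the other levels give?

The level is B3LYP-D3(BJ)/def2-SVP in the gas phase, the energies are given in electronic energy and a barrier is counted from the separated molecules, unless something else is named. The calculation puts the climb at a barrier of 15.3 kcal/mol at B3LYP-D3(BJ)/def2-SVP in the gas phase, in electronic energy, above the separated molecules. Taking the other levels by name, one functional after the other, next comes a barrier of 20.3 kcal/mol at M06-2X/6-311+G(d,p)//B3LYP-D3(BJ)/def2-SVP in the gas phase, in electronic energy, above the separated molecules. The third level gives a barrier of 23.8 kcal/mol at ωB97X-D/def2-TZVP//B3LYP-D3(BJ)/def2-SVP in the gas phase, in electronic energy, above the separated molecules.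

Now the far end of the path: what energy separates the product from the two starting molecules? The step comes out with a reaction energy of -27.7 kcal/mol at B3LYP-D3(BJ)/def2-SVP in the gas phase, in electronic energy, between the separate, relaxed molecules of the two sides. Next stands a reaction energy of -29.7 kcal/mol at M06-2X/6-311+G(d,p)//B3LYP-D3(BJ)/def2-SVP in the gas phase, in electronic energy, between the separate, relaxed molecules of the two sides. The third level gives a reaction energy of -26.5 kcal/mol at ωB97X-D/def2-TZVP//B3LYP-D3(BJ)/def2-SVP in the gas phase, in electronic energy, between the separate, relaxed molecules of the two sides.

Back to the barrier: how far does each single-point level stand from the level of the geometries? In the calculation, with B3LYP-D3(BJ)/def2-SVP as the reference, M06-2X/6-311+G(d,p)//B3LYP-D3(BJ)/def2-SVP gives a barrier, counted from the separated molecules, that is 5.0 kcal/mol higher, in electronic energy in the gas phase. For the remaining level, with B3LYP-D3(BJ)/def2-SVP as the reference, ωB97X-D/def2-TZVP//B3LYP-D3(BJ)/def2-SVP gives a barrier, counted from the separated molecules, that is 8.5 kcal/mol higher, in electronic energy in the gas phase.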